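How does this oxygen-bridged ring come apart, and what correction belongs to its barrier?

Let us start from the drawing, `C[Si](C)(C)C[C:9]1=[C:5](C#N)[C@@H:6]2O[C@H:3]1[CH:8]=[CH:7]2>>C[Si](C)(C)C[C:9]#[C:5]C#N.o1[cH:6][cH:7][cH:8][cH:3]1`, and from the groups on the reacting atoms. C5 bears a cyano group and C9 bears a trimethylsilylmethyl group, while the bridgehead carbons C3 and C6 each bear one hydrogen and the bridging oxygen.

The step drawn here, read from left to right, is a retro-Diels-Alder loss of an alkyne from a 7-oxanorbornadiene to a furan.

In the reactant, a double bond joins C9 to C5 and another joins C7 to C8. A six-membered carbon ring runs through C3, C9, C5, C6, C7 and C8, and the oxygen spans C3 and C6, which closes two five-membered rings that share that oxygen. Two bonds break in this step: C6-C5 and C3-C9. These are the single bonds that tie the substituted alkene unit to the bridgeheads. C9-C5 rises to a triple bond, which gives the new alkyne. The furan is the five-membered ring of the oxygen, C3, C8, C7 and C6, where C6-C7 and C8-C3 rise to double bonds and C7-C8 drops to a single bond.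

B3LYP-D3(BJ)/def2-SVP, gas phase, for energies, geometries and harmonic frequencies alike; in this class one molecule passes through the saddle point, and both barriers count from the reactant at its lowest located minimum. A barrier with zero-point energy is the electronic barrier plus the change in the energy that vibrations retain at absolute zero. This step's barrier: 33.0 kcal/mol in electronic energy, 30.7 kcal/mol with zero-point energy; the correction is -2.3 kcal/mol. Over 222 counted steps of the class: a median correction of -2.9 kcal/mol, -3.4 kcal/mol to -2.3 kcal/mol for four in five; this step's correction lies at the upper end of that range. With only the electronic barrier of a further step in hand: take off 2.9 kcal/mol, keep 0.6 kcal/mol as margin; at least four of five counted steps lay inside. 33.0 kcal/mol less 2.9 kcal/mol leaves 30.1 kcal/mol; computed: 30.7 kcal/mol; the gap, 0.6 kcal/mol, lies inside the margin. With the geometries unchanged, a better level, ωB97M-V/def2-TZVP, gives this step an electronic barrier of 40.2 kcal/mol.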